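A: How high is the barrier of this step, and how far does that number differ from one level of theory to another?

B: Start with the ring of five reacting atoms at the saddle point of this reaction, `C/[N+:5]([O-:1])=[CH:2]/c1ccccc1Cl.C[C:6]1=[CH:8]C1>>C[N:5]1[O:1][C@@:6]2(C)C[C@H:8]2[C@@H:2]1c1ccccc1Cl`: O1, N5, C2, C8 and C6. Now read the two sides as drawn. On the left, N5 carries a methyl group and a formal positive charge, O1 carries a formal negative charge, and N5 is double-bonded to C2, which bears the chlorinated benzene ring. The partner is a three-membered ring with a double bond between C8 and C6, and C6 bears a methyl group. Two new bonds appear on the right: C2-C8 forms, and O1-C6 forms. C2-N5 drops to a single bond, and C8-C6 drops to a single bond. The formal charges on N5 and O1 are gone on the right, and C6 and C8 still belong to the three-membered ring. As drawn, from left to right, this step is a 1,3-dipolar cycloaddition of a nitrone to an alkene. The ring that holds the reacting double bond sits under the dipole's middle atom, and the group on that ring's reacting carbon points away from that atom.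

Two questions are open. How high is the barrier where the geometry was found? And what does each other level give on the same structures? The saddle point and the minima on both sides were optimised at B3LYP-D3(BJ)/def2-SVP, and every other level here is a single point on those geometries. The level is B3LYP-D3(BJ)/def2-SVP in the gas phase, the energies are given in electronic energy and a barrier is counted from the separated molecules, unless something else is named.

For the geometry's own level, the calculation gives a 4.3 kcal/mol barrier at B3LYP-D3(BJ)/def2-SVP in the gas phase, in electronic energy, above the separated molecules. For the whole reaction, from left to right, it finds a -47.5 kcal/mol reaction energy at B3LYP-D3(BJ)/def2-SVP in the gas phase, in electronic energy, between the separate, relaxed molecules of the two sides.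

Begin with a change of basis set alone, which brings a 9.3 kcal/mol barrier at B3LYP-D3(BJ)/def2-TZVP//B3LYP-D3(BJ)/def2-SVP in the gas phase, in electronic energy, above the separated molecules. The reaction now comes with a -41.1 kcal/mol reaction energy at B3LYP-D3(BJ)/def2-TZVP//B3LYP-D3(BJ)/def2-SVP in the gas phase, in electronic energy, between the separate, relaxed molecules of the two sides. From B3LYP-D3(BJ)/def2-SVP to B3LYP-D3(BJ)/def2-TZVP//B3LYP-D3(BJ)/def2-SVP the barrier, counted from the separated molecules, rises by 5.0 kcal/mol; both barriers are in electronic energy in the gas phase.

Next comes a change of functional, with the basis set of the geometry kept. The saddle point now stands at a 6.4 kcal/mol barrier at ωB97X-D/def2-SVP//B3LYP-D3(BJ)/def2-SVP in the gas phase, in electronic energy, above the separated molecules. The two sides are separated by a -56.0 kcal/mol reaction energy at ωB97X-D/def2-SVP//B3LYP-D3(BJ)/def2-SVP in the gas phase, in electronic energy, between the separate, relaxed molecules of the two sides. From B3LYP-D3(BJ)/def2-SVP to ωB97X-D/def2-SVP//B3LYP-D3(BJ)/def2-SVP the barrier, counted from the separated molecules, rises by 2.1 kcal/mol; both barriers are in electronic energy in the gas phase.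

Keep that functional and change the basis set. The calculation then has an 11.3 kcal/mol barrier at ωB97X-D/def2-TZVP//B3LYP-D3(BJ)/def2-SVP in the gas phase, in electronic energy, above the separated molecules. For the reaction it has a -49.9 kcal/mol reaction energy at ωB97X-D/def2-TZVP//B3LYP-D3(BJ)/def2-SVP in the gas phase, in electronic energy, between the separate, relaxed molecules of the two sides. From B3LYP-D3(BJ)/def2-SVP to ωB97X-D/def2-TZVP//B3LYP-D3(BJ)/def2-SVP the barrier, counted from the separated molecules, rises by 7.0 kcal/mol; both barriers are in electronic energy in the gas phase.

One level remains, with a functional and a basis set of its own. Here the step has an 8.0 kcal/mol barrier at M06-2X/6-311+G(d,p)//B3LYP-D3(BJ)/def2-SVP in the gas phase, in electronic energy, above the separated molecules. Its two sides are separated by a -52.8 kcal/mol reaction energy at M06-2X/6-311+G(d,p)//B3LYP-D3(BJ)/def2-SVP in the gas phase, in electronic energy, between the separate, relaxed molecules of the two sides. From B3LYP-D3(BJ)/def2-SVP to M06-2X/6-311+G(d,p)//B3LYP-D3(BJ)/def2-SVP the barrier, counted from the separated molecules, rises by 3.7 kcal/mol; both barriers are in electronic energy in the gas phase.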